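Start with what is drawn. In the reactant `[H]/N=[C:9](/N)[C:2](C)(C)[C-:1]=[NH2+:4]` the carbon C2 carries two methyl groups and sits between two different neighbours. On one side is C9, the carbon of an amidine group, which bears an imine nitrogen and an amino nitrogen. On the other side is C1, drawn with a negative formal charge and doubly bonded to N4, a nitrogen with two hydrogens and a positive formal charge. C1 has only two neighbours, C2 and N4.

In the product `[H]/N=[C:9](/N)[C:1]([NH2:4])=[C:2](C)C` the amidine carbon C9 is attached to C1. The whole amidine group has moved over by one carbon. Reading the two drawings side by side, C1-C9 forms and C9-C2 breaks. C1-C2 rises to a double bond, and C1-N4 drops to a single bond, which leaves N4 as a plain amino group and removes both formal charges. The two methyl groups stay on C2 throughout and end up on one end of the new alkene.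

At the saddle point the migrating carbon C9 bridges the two carbons it travels between, so C1, C2 and C9 make up a three-membered ring of reacting atoms. N4 lies outside that ring, and with it the C1-N4 bond.

What a synthetic chemist wants to hear next is plain. How high is the climb to that bridged arrangement? How much energy separates the two ends of the path? And how does the answer depend on the level named beside the number?

Before any energy, the convention: the level is B3LYP-D3(BJ)/def2-SVP in the gas phase and the energies are given in electronic energy, unless something else is named; a barrier is counted from the minimum at the reactant end of the path. Between reactant and product, the geometry's own level gives a reaction energy in electronic energy between the minima at the two ends of the path at B3LYP-D3(BJ)/def2-SVP in the gas phase that comes to -36.2 kcal/mol. Single points on the same optimised structures then give a reaction energy in electronic energy between the minima at the two ends of the path at M06-2X/def2-TZVP//B3LYP-D3(BJ)/def2-SVP in the gas phase that comes to -34.7 kcal/mol. The third level in the series yields a reaction energy in electronic energy between the minima at the two ends of the path at ωB97M-V/def2-TZVP//B3LYP-D3(BJ)/def2-SVP in the gas phase that comes to -32.5 kcal/mol.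

Now the height of the saddle point for the amidine shift. Going through the three levels in turn, the barrier in electronic energy above the minimum at the reactant end of the path in the gas phase, always with the saddle point and the minima on both sides as optimised at B3LYP-D3(BJ)/def2-SVP, comes to 30.8 kcal/mol at B3LYP-D3(BJ)/def2-SVP, 31.9 kcal/mol at M06-2X/def2-TZVP and 33.4 kcal/mol at ωB97M-V/def2-TZVP. As for the shift at the third of them, set against B3LYP-D3(BJ)/def2-SVP, ωB97M-V/def2-TZVP//B3LYP-D3(BJ)/def2-SVP raises the barrier, counted from the minimum at the reactant end of the path, by 2.6 kcal/mol, both in electronic energy in the gas phase.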